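Start with the drawings. The ring partner is `Cl[C:1]1=[CH:3]C[CH:4]=[CH:2]1`, a five-membered ring with a chlorine on C1. C1 is double-bonded to C3, C2 is double-bonded to C4, and a single bond joins C1 and C2. C3 and C4 are the two ends of the diene, linked through the ring's methylene carbon. C3 stands right next to the chlorine-bearing carbon, while C4 has the hydrogen-bearing C2 beside it. The other partner is `O=[N+]([O-])[C:9]#[C:8]C(F)(F)F`, an alkyne: C9 carries the nitro group, C8 carries the trifluoromethyl group, and nothing else sits on the triple bond.

The fork is one of orientation, since each end of the diene can bond to either alkyne carbon. The para path is `Cl[C:1]1=[CH:3]C[CH:4]=[CH:2]1.O=[N+]([O-])[C:9]#[C:8]C(F)(F)F>>O=[N+]([O-])[C:9]1=[C:8](C(F)(F)F)[C@H:3]2C[C@@H:4]1[CH:2]=[C:1]2Cl`, where C3-C8 and C4-C9 form. The meta path is `Cl[C:1]1=[CH:3]C[CH:4]=[CH:2]1.O=[N+]([O-])[C:9]#[C:8]C(F)(F)F>>O=[N+]([O-])[C:9]1=[C:8](C(F)(F)F)[C@H:4]2C[C@@H:3]1[C:1](Cl)=[CH:2]2`, where C3-C9 and C4-C8 form. Both paths rework the remaining bonds in the same way. C1-C2 rises to a double bond. C3-C1 and C2-C4 each drop to a single bond. C8-C9 drops to a double bond. In the para product, C3 is bonded to the trifluoromethyl-bearing carbon; in the meta product, C3 is bonded to the nitro-bearing carbon. On either path the reacting atoms form a ring of six atoms at the transition state.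

What should the structures do to the choice between these two? The forecaster reasoned that the nitro group would be the stronger acceptor on the alkyne. It reasoned that this would put the larger empty-orbital lobe on C8. The forecaster thought that the trifluoromethyl group would do too little to undo that polarization. The chlorine on C1 was thought to act as a weak lone-pair donor that would enlarge the filled-orbital lobe at C3. The forecaster reasoned that C3 with C8 and C4 with C9 would then be the best orbital match. The forecaster expected that the para path would have the lower barrier.

The setting, unless another is named: electronic energy, ωB97M-V/def2-TZVP//B3LYP-D3(BJ)/def2-SVP, the gas phase, with a barrier measured from the separated molecules. On the barriers themselves, the blind forecast that the para path would have the lower barrier does not hold: the barrier in electronic energy above the separated molecules at ωB97M-V/def2-TZVP//B3LYP-D3(BJ)/def2-SVP in the gas phase on the para path, 4.2 kcal/mol, and that on the meta path, 4.5 kcal/mol, are about the same.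

Now the saddle points. Bond orders are Wiberg bond orders in the IAO basis, at B3LYP-D3(BJ)/def2-SVP. Take the para path to its saddle point, with C3-C8 and C4-C9 as the bonds to watch: C3-C8 at the para transition state, 2.23 Å, is shorter than C4-C9, 2.46 Å. On the meta path the bonds to watch are C3-C9 and C4-C8, and the optimised structure has 2.32 Å for C3-C9 and 2.35 Å for C4-C8 at the meta transition state.

Now the two barriers side by side. The barrier in electronic energy above the separated molecules at ωB97M-V/def2-TZVP//B3LYP-D3(BJ)/def2-SVP in the gas phase of the meta path and that of the para path lie 0.3 kcal/mol apart, which counts as about the same. The para path and the meta path lie too close to name a winner.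

How far along are the two saddle points? The transition state is early in both paths. For the forming bonds, the mean share of their change in bond order that the two forming bonds have made at the para transition state, 24%, and that at the meta transition state, 24%, are about the same. How evenly do the two bonds of each path come on? The synchronicity at the para transition state, 0.76, is smaller than that at the meta transition state, 0.99. On the meta side, C4-C8 and C3-C9 are about equally far along at the meta transition state.

Products next, `O=[N+]([O-])C1=C(C(F)(F)F)[C@H]2C[C@@H]1C=C2Cl` for para and `O=[N+]([O-])C1=C(C(F)(F)F)[C@@H]2C=C(Cl)[C@H]1C2` for meta: the reaction energy in electronic energy between the separate, relaxed molecules of the two sides at ωB97M-V/def2-TZVP//B3LYP-D3(BJ)/def2-SVP in the gas phase on the para path, -58.0 kcal/mol, and that on the meta path, -57.6 kcal/mol, are about the same.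

A second look at the barriers closes these notes: the barrier in electronic energy above the separated molecules at B3LYP-D3(BJ)/def2-SVP in the gas phase on the para path, -1.4 kcal/mol, and that on the meta path, -0.8 kcal/mol, are about the same.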